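Which bonds have to be made and broken on the way across `COC[N+:3](=[CH2:6])[C-:4](C(C)=O)[C:5](C)=[O:7]>>COC[N:3]1[CH2:6][O:7][C:5](C)=[C:4]1C(C)=O`?

As drawn, from left to right, this step is a ring closure of an acyl azomethine ylide to a 4-oxazoline.

C6-O7 has to be made, and it is the one new bond on the product side. No pair of labelled atoms loses its bond altogether. N3-C6 drops to a single bond. C5-O7 drops to a single bond. C4-C5 rises to a double bond.

Now take the two molecules in turn. The molecule on the left is an open chain with two formal charges: N3 is positive and C4 is negative. N3 carries a methoxymethyl group, is joined to C4 by a single bond and is joined to C6, a methylene carbon, by a double bond. C4 carries two acetyl groups; C5 and O7 are the carbonyl carbon and oxygen of one of them, and C5 also bears its methyl group.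

The molecule on the right is neutral and contains a five-membered ring of one nitrogen, one oxygen and three carbons. In that ring, C6 stands between N3 and O7. C5 bears O7 and the methyl group, and C4, bonded to N3, bears the second acetyl group.

Reaction energies are differences between the reactant and the product, each at its lowest located minimum; electronic energies in the gas phase are used throughout; both levels are run on one set of geometries, from B3LYP-D3(BJ)/def2-SVP. The reaction energy of this step is -15.4 kcal/mol at B3LYP/def2-SVP, -13.8 kcal/mol at B3LYP-D3(BJ)/def2-SVP: the reaction energy shifts by +1.6 kcal/mol. Over 55 counted steps of this class, the median shift is +1.0 kcal/mol and eight of ten fall between +0.4 kcal/mol and +1.7 kcal/mol; this step, one of those counted, lies inside that span. On a further step of the class, its reaction energy at B3LYP/def2-SVP plus 1.0 kcal/mol stands for the one at B3LYP-D3(BJ)/def2-SVP, usually to within 0.7 kcal/mol (how far that span reaches from its median); that margin is on the change of level alone; the margin, 0.7 kcal/mol, is more than half of the median's 1.0 kcal/mol: the rule tells which way the reaction energy shifts rather than by how much. This step by the rule: -15.4 kcal/mol plus 1.0 kcal/mol comes to -14.4 kcal/mol; at B3LYP-D3(BJ)/def2-SVP the calculation gives -13.8 kcal/mol; the two values lie 0.6 kcal/mol apart, inside the margin; taken over unchanged, the value at B3LYP/def2-SVP would lie 1.6 kcal/mol from the one at B3LYP-D3(BJ)/def2-SVP.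

How often such an estimate holds was counted on some computed cases of the class; for further cases it may hold less often.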